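Let us put the step on the board: `COC(=O)[N-:3][N+:2](C)=[CH2:8].CO[C:1]#[CH:7]>>COC(=O)[N:3]1[N:2](C)[CH2:8][C:1](OC)=[CH:7]1`. We begin with what sits on the reacting atoms. On the left, N3 carries the methoxycarbonyl group and a negative formal charge. Its neighbour N2 carries a methyl group and a positive formal charge, and N2 is double-bonded to C8, a methylene end. In the partner, C1 carries a methoxy group, C7 carries a single hydrogen, and a triple bond joins the two.

Two bonds form: C8-C1 and N3-C7. So the methylene end joins the carbon with the methoxy group, and the nitrogen with the methoxycarbonyl group joins the carbon with the hydrogen. C8-N2 drops to a single bond, C1-C7 is drawn double in the product, and the formal charges are gone. N3, N2, C8, C1 and C7 make a ring of five atoms in the product.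

The step drawn here, read from left to right, is a 1,3-dipolar cycloaddition of an azomethine imine to an alkyne.

We have the saddle point and the minima on both sides optimised at B3LYP-D3(BJ)/def2-SVP, and every other level here is a single point on those geometries. Two questions stand on the board. How high is the saddle point above the separated molecules? And how far does that number differ from level to level?

What follows is electronic energy at B3LYP-D3(BJ)/def2-SVP in the gas phase, with each barrier counted from the separated molecules, wherever nothing else is named. For this step the calculation gives a 4.8 kcal/mol barrier above the separated molecules, in electronic energy at B3LYP-D3(BJ)/def2-SVP in the gas phase. The first of our single points yields a 6.4 kcal/mol barrier above the separated molecules, in electronic energy at M06-2X/6-31G(d)//B3LYP-D3(BJ)/def2-SVP in the gas phase. Beside it we write the second, a 6.7 kcal/mol barrier above the separated molecules, in electronic energy at PBE0-D3(BJ)/def2-TZVP//B3LYP-D3(BJ)/def2-SVP in the gas phase.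

Now we turn to the other end of the step, the product against the two starting molecules. The computed value for the optimised structures is a reaction energy that comes to -70.9 kcal/mol between the separate, relaxed molecules of the two sides, in electronic energy at B3LYP-D3(BJ)/def2-SVP in the gas phase. Our first single point yields a reaction energy that comes to -73.9 kcal/mol between the separate, relaxed molecules of the two sides, in electronic energy at M06-2X/6-31G(d)//B3LYP-D3(BJ)/def2-SVP in the gas phase. The second yields a reaction energy that comes to -73.0 kcal/mol between the separate, relaxed molecules of the two sides, in electronic energy at PBE0-D3(BJ)/def2-TZVP//B3LYP-D3(BJ)/def2-SVP in the gas phase.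

Back at the saddle point, we set each barrier against the one at the level of the geometry, in the order we wrote them. Going from B3LYP-D3(BJ)/def2-SVP to M06-2X/6-31G(d)//B3LYP-D3(BJ)/def2-SVP, in electronic energy in the gas phase, raises the barrier, counted from the separated molecules, by 1.6 kcal/mol. And on the second line of the board, going from B3LYP-D3(BJ)/def2-SVP to PBE0-D3(BJ)/def2-TZVP//B3LYP-D3(BJ)/def2-SVP, in electronic energy in the gas phase, raises the barrier, counted from the separated molecules, by 1.9 kcal/mol. Outside that comparison, ωB97M-V/def2-TZVP, which benchmarks usually find more accurate, gives this step a reaction energy of -70.1 kcal/mol on the same geometries.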